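The forecaster thought first of an acyl transfer within one molecule. In `C[C@:2](O)(/[N:4]=[NH+:9]\[CH2-:1])[CH:7]=O` the formyl carbon C7 sits on the quaternary carbon C2, which also bears a methyl group and a hydroxyl group and is bonded to N4. N4 is doubly bonded to N9, which carries the formal positive charge, and N9 is bonded to C1, which carries the formal negative charge. In the product `C/[C:2](O)=[N:4]\[NH:9][CH2:1][CH:7]=O` the formyl group stands on C1. The bond C2-C7 breaks and the bond C1-C7 forms. C1 and C2 are joined through the two nitrogens, so the reacting atoms C1, N9, N4, C2 and C7 make up a ring of five atoms at the transition state.

The forecaster reasoned that the carbanion at C1 should act as a strong nucleophile toward the carbonyl carbon C7. It reasoned that the electrons left on C2 would flow toward N4 and would quench the positive charge at N9. The product, drawn without any formal charge, was expected to lie well below the charge-separated reactant. For a step of that kind the forecaster expected an early transition state. In that picture C1 would have approached C7 while the C2-C7 bond would be only somewhat stretched, as in an addition to the carbonyl group that a fragmentation would complete. On the height of the barrier, the forecaster argued that the ylide would have to reorganise to bring C1 over the carbonyl carbon. It thought that the carbanion would give up conjugation with the nitrogen on pyramidalising, so the barrier should be neither small nor large.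

The geometry of the saddle point comes first in the calculated account. For the forming bond the calculation gives a C1-C7 distance of 1.92 Å at the transition state, against a C1-C7 distance of 1.52 Å at the product end of the path. On this distance, the blind forecast of 2.15 Å for C1-C7 at the transition state was 0.23 Å too long. The breaking bond starts from a C2-C7 distance of 1.54 Å at the reactant end of the path, and at the saddle point the calculation gives a C2-C7 distance of 1.68 Å at the transition state. On this second distance, the forecast of 1.70 Å for C2-C7 was 0.02 Å too long, which counts as a hit.

Distances alone leave open how much bonding has been exchanged, and for that question the bond orders are the relevant quantity; by bond order is meant the Wiberg bond order in the IAO basis, by charge the IAO charge, at B3LYP-D3(BJ)/def2-SVP. The calculation gives a bond order of 0.50 for C1-C7 at the transition state and a bond order of 0.74 for C2-C7. Set against the product values, C1-C7 has covered 51% of the way to its product bond order, whereas C2-C7 has covered 19% of the way to its product bond order. As for the sequence, along the path C1-C7 changes before C2-C7, and the path has a single stage. The chain that links the two carbon termini is also part of the change: the calculation gives a bond order of 1.19 for C1-N9 at the transition state, a bond order of 1.44 for N9-N4 and a bond order of 1.07 for C2-N4. On average the two forming and breaking bonds stand at 35% of their change in bond order. On the position of the saddle point along the path, the blind forecast that the transition state would be early holds: the saddle point is early.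

What remains is the energy, and a convention is needed for it: unless something else is named, an energy here is an electronic energy at ωB97M-V/def2-TZVP on geometries from B3LYP-D3(BJ)/def2-SVP in the gas phase, and a barrier is counted from the minimum at the reactant end of the path. For the overall change the calculation gives a reaction energy in electronic energy between the minima at the two ends of the path at ωB97M-V/def2-TZVP//B3LYP-D3(BJ)/def2-SVP in the gas phase that comes to -30.8 kcal/mol. For the climb to the saddle point it gives a barrier of 17.6 kcal/mol in electronic energy above the minimum at the reactant end of the path at ωB97M-V/def2-TZVP//B3LYP-D3(BJ)/def2-SVP in the gas phase. On this quantity, the blind forecast of 18.0 kcal/mol for the barrier in electronic energy above the minimum at the reactant end of the path at ωB97M-V/def2-TZVP//B3LYP-D3(BJ)/def2-SVP in the gas phase was 0.4 kcal/mol too high, which counts as a hit.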